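As drawn, the reactant `C=[C:9]1[C:1](C)=[N:6][NH:5]1` is a four-membered ring made of C9, C1, N6 and N5. C9 carries a methylene group outside the ring, C1 carries a methyl group and is doubly bonded to N6, and N5 bears a hydrogen atom. The product `[H]/[N:5]=[N:6]\[C:1](C)=[C:9]=C` is an open chain in which the same atoms keep their neighbours except at one place. N5-C9 breaks. In the drawings C1-C9 rises to a double bond, C1-N6 drops to a single bond, and N5-N6 rises to a double bond. C9, which keeps its methylene group, thus ends as the middle carbon of two cumulated double bonds, and N5 and N6 end as a diazene unit with the hydrogen still on N5. The reacting atoms form a ring of four atoms at the transition state.

From the structures one would expect a ring opening in which no atom migrates. The forecaster reasoned that only one sigma bond is cut while the pi bonds relocate, so it expected a single transition state and a path free of any intermediate or plateau. On the height of the climb, the forecaster argued that opening the small ring and making a nitrogen-nitrogen double bond should give a large driving force. It reasoned further that a nitrogen-carbon bond should be weaker than the carbon-carbon bond of a carbocyclic analogue, so the barrier should come out below that of the hydrocarbon case. Against this the forecaster thought that the cumulated product and the twisting out of conjugation would cost something. On the position, the forecaster judged that a clearly energy-releasing step should not have a late transition state, but that much stretching and rotation would be needed, so it expected a central one.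

Two conventions are needed to follow the path. On energies, unless something else is named, an energy here is an electronic energy at B3LYP-D3(BJ)/def2-SVP in the gas phase, and a barrier is counted from the minimum at the reactant end of the path. On the bonding measures, the bond orders are of Wiberg's kind, in the IAO basis and the charges are IAO charges.

The bond to watch from the reactant end is the one that is cut. In the calculation, at 48% of the stretch of the path in which the bonds change the electronic energy at B3LYP-D3(BJ)/def2-SVP in the gas phase is 45.7 kcal/mol above the minimum at the reactant end of the path, with N5-C9 at 2.01 Å (bond order 0.70). The next thing to ask is where the top of the profile stands along this stretch: the transition state lies at 57% of the stretch of the path in which the bonds change. The top of the profile corresponds to a barrier of 47.4 kcal/mol in electronic energy above the minimum at the reactant end of the path at B3LYP-D3(BJ)/def2-SVP in the gas phase. A single-point energy on the same geometries yields a barrier of 50.5 kcal/mol in electronic energy above the minimum at the reactant end of the path at ωB97M-V/def2-TZVP//B3LYP-D3(BJ)/def2-SVP in the gas phase. Concerning this height, the blind forecast of 26.0 kcal/mol for the barrier in electronic energy above the minimum at the reactant end of the path at B3LYP-D3(BJ)/def2-SVP in the gas phase was 21.4 kcal/mol too low.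

What remains to look at is the separation of N5 and C9 at the product end of the stretch, and the energy there. The computed path shows that at 99% of the stretch of the path in which the bonds change the electronic energy at B3LYP-D3(BJ)/def2-SVP in the gas phase is 24.5 kcal/mol above the minimum at the reactant end of the path, with N5-C9 at 2.46 Å (bond order 0.13). At this level, the forecaster's guess of a large driving force does not hold over this stretch, which ends well above the reactant in energy. With regard to the place of the saddle point, the blind forecast that the transition state would be central holds: judged by how far the bond changes have come, the transition state is central. The forecast that the path would run in one stage holds: along the path the bonds change in one stage.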